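Bonds to make and break in `COCS(=O)(=O)[N:6]=[S@:2](C)[C:1](C)(C)[CH3:3]>>COCS(=O)(=O)[NH:6][S:2]C.C[C:1](C)=[CH2:3]`: H3-N6 forms, while H3-C3 and C1-S2 break. The step drawn here, read from left to right, is a syn elimination of a sulfilimine over five centres, the nitrogen taking the beta hydrogen, giving an alkene and a sulfenamide.

Note to self on the reactant: it is one neutral molecule, a sulfilimine with S2 as its stereocentre. S2 carries a methyl group, the tert-butyl carbon C1, and N6 through a bond drawn double. N6 carries, besides S2, a sulfonyl group, whose sulfur bears two oxo oxygens and a methoxymethyl chain. C1 is quaternary: it is bonded to S2, to C3 and to two further methyl groups. C3 is one of the three methyl carbons of the tert-butyl group, and H3 is one of the three hydrogens on C3. That makes C3 the beta carbon as seen from S2.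

Two molecules leave the step. C3-C1 rises to a double bond, which gives isobutene, `[CH2:3]=[C:1](C)C`, with C3 as its methylene end. The other is the sulfenamide `COCS(=O)(=O)[NH:6][S:2]C`: N6 now bears the former H3, and its bond to S2 is drawn single.

Measured from the reactant at its lowest located minimum, the two barriers share one level, B3LYP-D3(BJ)/def2-SVP, which also gave geometries and harmonic frequencies; the gas counts as ideal, 1 atm, 298.15 K; in this class one molecule passes through the saddle point. To the electronic barrier are added the changes in zero-point energy and thermal enthalpy and the entropy term, which is minus the temperature times the change in entropy. This step has an electronic barrier of 19.4 kcal/mol; in free energy it stands at 16.0 kcal/mol: a correction of -3.4 kcal/mol. 95 steps counted for the class: a median correction of -3.6 kcal/mol, four in five between -4.2 kcal/mol and -3.1 kcal/mol; this step's correction lies inside that range. For a further step of the class: its electronic barrier less 3.6 kcal/mol, margin 0.6 kcal/mol: enough in at least four of five counted steps. Here: 19.4 kcal/mol less 3.6 kcal/mol leaves 15.8 kcal/mol, against 16.0 kcal/mol computed: 0.2 kcal/mol apart, inside the margin. B3LYP-D3(BJ)/def2-SVP puts this step's electronic barrier too low: on the same geometries ωB97M-V/def2-TZVP gives 32.3 kcal/mol.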